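Two bonds have to form in `FC(F)[C:8]([CH:2]=[C:6]=[O:10])=[O:9].C[C:5](C(F)(F)F)=[O:3]>>C[C@@:5]1(C(F)(F)F)[O:9][C:8](C(F)F)=[CH:2][C:6](=[O:10])[O:3]1`: O9-C5 and C6-O3. In the same step, C5-O3 drops to a single bond, O9-C8 drops to a single bond, C2-C6 drops to a single bond, and C8-C2 rises to a double bond. The drawn product holds a six-membered ring with two ring oxygens. As drawn, from left to right, this step is a [4+2] cycloaddition of an alpha-oxoketene with a carbonyl compound to a 1,3-dioxin-4-one.

How high is the saddle point between these structures? In which kind of energy is that height quoted, and from which starting point? For the numbers that come next, unless something else is named, an energy here is an electronic energy at ωB97M-V/def2-TZVP on geometries from B3LYP-D3(BJ)/def2-SVP in the gas phase, and a barrier is counted from the separated molecules. On this convention, the step has a 2.2 kcal/mol barrier in electronic energy above the separated molecules at ωB97M-V/def2-TZVP//B3LYP-D3(BJ)/def2-SVP in the gas phase.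

The zero-point term comes next, and with it the step shows a 3.9 kcal/mol barrier in electronic energy with zero-point energy above the separated molecules at ωB97M-V/def2-TZVP//B3LYP-D3(BJ)/def2-SVP in the gas phase. The enthalpy of activation is the difference in heat content between the saddle point and the reactants at constant pressure. For this step, the calculation finds a 3.2 kcal/mol barrier in enthalpy above the separated molecules at ωB97M-V/def2-TZVP//B3LYP-D3(BJ)/def2-SVP in the gas phase. Free energy then brings an 18.1 kcal/mol barrier in free energy (harmonic, 1 atm) above the separated molecules at ωB97M-V/def2-TZVP//B3LYP-D3(BJ)/def2-SVP in the gas phase. Written as a shift, going from electronic energy to free energy (harmonic, 1 atm) at B3LYP-D3(BJ)/def2-SVP in the gas phase raises the barrier, counted from the separated molecules, by 15.9 kcal/mol. A separate treatment of the low modes yields an 18.4 kcal/mol barrier in free energy (low modes after Grimme, 1 atm) above the separated molecules at ωB97M-V/def2-TZVP//B3LYP-D3(BJ)/def2-SVP in the gas phase. The standard state is the remaining choice. The harmonic treatment then gives a 16.2 kcal/mol barrier in free energy (harmonic, 1 M) above the separated molecules at ωB97M-V/def2-TZVP//B3LYP-D3(BJ)/def2-SVP in the gas phase, and the low-mode treatment gives a 16.6 kcal/mol barrier in free energy (low modes after Grimme, 1 M) above the separated molecules at ωB97M-V/def2-TZVP//B3LYP-D3(BJ)/def2-SVP in the gas phase.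

From where else can the count begin? The minimum at the reactant end of the path is the complex of the two partners. Counted from that complex, the step has a 9.3 kcal/mol barrier in electronic energy above the complex of the two partners at ωB97M-V/def2-TZVP//B3LYP-D3(BJ)/def2-SVP in the gas phase. The same starting point, taken in free energy, gives a 12.7 kcal/mol barrier in free energy (harmonic, 1 atm) above the complex of the two partners at ωB97M-V/def2-TZVP//B3LYP-D3(BJ)/def2-SVP in the gas phase.

How far apart do the two zeros lie on the geometry level?

Counted from the complex of the two partners the barrier in electronic energy at B3LYP-D3(BJ)/def2-SVP in the gas phase is 9.9 kcal/mol higher than counted from the separated molecules. Keep basis-set superposition in mind: with a double-zeta basis, partners that sit close use each other's basis functions, so the complex and the saddle point both come out a few kcal/mol too low relative to the separated molecules.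

Where does the step lead? The path ends at the ring `C[C@]1(C(F)(F)F)OC(=O)C=C(C(F)F)O1`. The step has a reaction energy of -20.8 kcal/mol in electronic energy between the minima at the two ends of the path at B3LYP-D3(BJ)/def2-SVP in the gas phase. The path closes with a reaction energy of -21.9 kcal/mol in electronic energy between the minima at the two ends of the path at ωB97M-V/def2-TZVP//B3LYP-D3(BJ)/def2-SVP in the gas phase.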